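Student: How high is the barrier when these two molecules close a ring, and what does the transition state look like?

Tutor: Let us begin with a forecaster who saw nothing but the drawn structures. The forecaster thought at once of a cycloaddition in which a four-carbon chain meets a carbon-oxygen double bond. The forecaster reasoned that the methoxy group would push up the filled frontier orbital of the chain, and that the vinyl group would pull down the empty orbital of the carbonyl. It reasoned that this mismatch should make the two new bonds unequal at the saddle point. The carbon-carbon contact was expected to be the tighter one, because the forecaster thought the carbonyl carbon would be served first. The carbon-oxygen contact was expected to stay longer, since the forecaster judged oxygen a poorer partner for bonding to carbon. For the barrier, the forecaster argued that an aldehyde without a catalyst should be demanding, and that giving up the carbon-oxygen double bond would be repaid only in part. The forecaster pictured one bond advanced and the other open, and so it guessed a central transition state.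

Now to the structures themselves, and to names we can use: partner A is `[CH2:2]=[CH:3]/[CH:6]=[CH:1]/OC`, which bears C1, C2, C3 and C6, and partner B is `C=C[CH:5]=[O:7]`, which bears C5 and O7. The methoxy group stands on C1, and the vinyl group stays on C5 as a spectator. C1-C5 forms and C2-O7 forms, so a six-membered ring with one oxygen closes in the product. In the drawing C1-C6 drops to a single bond, C3-C2 drops to a single bond, C5-O7 drops to a single bond, and C6-C3 rises to a double bond. At the saddle point the reacting atoms make a ring of six atoms, in the exo arrangement.

Start with the geometry. The optimised saddle point has C1-C5 at 2.20 Å at the transition state. On that carbon-carbon distance, the forecast of 2.05 Å for C1-C5 is 0.15 Å shorter than the calculated value and counts as a hit. The other new contact appears with C2-O7 at 1.83 Å. The forecast of 2.40 Å for C2-O7 is 0.57 Å longer than the calculated value. The guess that the carbon-carbon contact would be the tighter one does not hold: the carbon-oxygen contact is the shorter.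

How far have the bonds come? A word on definitions: charges are IAO charges and bond orders are Wiberg bond orders in the IAO basis, at B3LYP-D3(BJ)/def2-SVP. Counted that way, C1-C5 has covered 39% of the way to its product bond order at the transition state, and C2-O7 has covered 52% of the way to its product bond order. Over both, the two forming bonds have made 45% of their change in bond order on average. As for where the saddle point lies along the path, the blind forecast that the transition state would be central holds: the saddle point is central.

That leaves the height of the climb, which needs a convention: what follows is electronic energy at ωB97M-V/def2-TZVP on geometries from B3LYP-D3(BJ)/def2-SVP in the gas phase wherever nothing else is named, with each barrier counted from the separated molecules. At the level of the geometry the calculation gives a 25.7 kcal/mol barrier in electronic energy above the separated molecules at B3LYP-D3(BJ)/def2-SVP in the gas phase. The refined energy yields a 32.1 kcal/mol barrier in electronic energy above the separated molecules at ωB97M-V/def2-TZVP//B3LYP-D3(BJ)/def2-SVP in the gas phase. Set against this number, the blind forecast of 22.0 kcal/mol for the barrier in electronic energy above the separated molecules at ωB97M-V/def2-TZVP//B3LYP-D3(BJ)/def2-SVP in the gas phase lies 10.1 kcal/mol under the calculated value.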